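A: Here are the groups at the reacting atoms in `[C@H:7]12[C@H](O[C@H]([C@@H]2O[C@@H](/C=C/c2ccccc2)O1)n1cnc2c(ncnc21)NC(=O)NCC)CSC.O=C1[N:5](C(c2ccccc12)=O)[O:3]>>c1ccc(/C=C/[C@@H]2O[C@@H]3[C:7]([C@H](O[C@H]3n3c4c(nc3)c(ncn4)NC(NCC)=O)CSC)O2)cc1.c12C(=O)[N:5]([OH:3])C(c2cccc1)=O`. C7 carries H7, one oxygen of the five-membered acetal ring and two ring carbons. C7 stands at the fusion of that ring with the furanose ring, and the next carbon in the furanose ring carries the thioether side chain. On the other partner, O3 sits on N5, and N5 lies between the two carbonyl groups of the phthalimide ring.

B: Which bonds change?

A: H7-O3 forms and C7-H7 breaks. Read left to right, the step is a hydrogen atom transfer to the phthalimide N-oxyl radical.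

B: What would one expect from the structures alone?

A: The forecaster saw the structures, the bonds that change, the method and the questions, and no number. The forecaster reasoned that the new radical at C7 would be tertiary and helped by a neighbouring oxygen lone pair. It thought the fused frame would limit that help. The forecaster judged that the carbon-hydrogen bond would be somewhat stronger than the new oxygen-hydrogen bond, so the step should be mildly uphill. The surroundings of C7 might also cost something on approach.

B: And the shape of the saddle point?

A: A mildly uphill step should have a modestly late transition state, with H7 expected closer to O3 than to C7.

B: Now the geometry. What does the reactant have?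

A: The calculation yields C7-H7 measuring 1.09 Å at the reactant end of the path. The optimised saddle point then has 1.20 Å for H7-O3 and 1.35 Å for C7-H7 at the transition state. On the product side comes H7-O3 measuring 0.98 Å at the path's end.

B: How did those two lengths compare with the forecast?

A: On the oxygen side, the blind forecast of 1.22 Å for H7-O3 at the saddle point was 0.02 Å too long. The forecast of 1.32 Å for C7-H7 lay 0.03 Å too short.

B: What about N5-O3 on the oxyl?

A: The computed structures have an N5-O3 separation of 1.25 Å at the path's start, N5-O3 measuring 1.33 Å in the transition structure and N5-O3 measuring 1.36 Å at the product end.

B: How large is the barrier?

A: The scale is gas-phase electronic energy, from the complex of both partners. The neural network potential OrbMol v2 produced both geometries and energies. The potential mimics ωB97M-V/def2-TZVPD. Every electronic energy carries a correction from a small network taught on similar steps at the potential's target DFT level. The climb comes out as a 29.6 kcal/mol barrier. The blind guess of 15.0 kcal/mol for the barrier ended up 14.6 kcal/mol too low. Only one starting arrangement and conformer of the partners was followed.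

B: And the energy of the whole step?

A: This step has a reaction energy of 14.6 kcal/mol, between the minima at either end, with the products together as one complex. The electronic energies contain no zero-point energy, and a hydrogen moves in this step. A hydrogen bond that is not drawn joins the former H7 to a ring nitrogen (five bonds from C7) at the end.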